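The bonds to be made and broken are read from the labelled atoms of the reaction as drawn: `[CH:3]#[N+:5][CH2-:6].C1COC([C:4]#[N:8])O1>>C1COC([C:4]2=[N:8][CH2:6][N:5]=[CH:3]2)O1`. As drawn, from left to right, this step is a 1,3-dipolar cycloaddition of a nitrile ylide to a cyano group. On the reactant side stands the nitrile ylide `[CH:3]#[N+:5][CH2-:6]`, a chain of three non-hydrogen atoms. Its terminal carbon C3 carries one hydrogen and a triple bond to the positively charged N5, and its other end, C6, is a methylene carbon with two hydrogens and the formal negative charge. The second molecule, `[N:8]#[C:4]C1OCCO1`, is a dioxolane, a five-membered ring with two oxygen atoms, and a cyano group sits on the ring carbon between those oxygens. In that cyano group, C4 is the carbon attached to the ring and N8 is the terminal nitrogen, with a triple bond between them. The product side holds one molecule, `[CH:3]1=[N:5][CH2:6][N:8]=[C:4]1C1OCCO1`, with a new ring of five atoms, three of carbon and two of nitrogen. Two bonds form: C3-C4 joins the terminal carbon of the ylide to the cyano carbon, and C6-N8 joins the methylene end to the cyano nitrogen. No bond breaks as drawn. C4-N8 is drawn as a double bond on the product side, and the link between C3 and N5 is drawn double there as well. The formal charges on N5 and C6 are gone from the product. Each reaction energy is the difference between the separate, relaxed molecules of the two sides: what the product side has, less what the reactant side has; the class is one in which two molecules become one; geometries, harmonic frequencies and energies are all computed at B3LYP-D3(BJ)/def2-SVP in the gas phase; each species counts as an ideal gas at 1 atm, 298.15 K. This step's reaction energy: -64.8 kcal/mol in electronic energy, -46.5 kcal/mol in free energy; the correction is +18.3 kcal/mol. The entropy term alone comes to +14.1 kcal/mol: the product is one molecule where two moved and turned freely, and that motion is now vibration; the remaining +4.2 kcal/mol of the correction comes from zero-point energy and thermal enthalpy. For the 22,021 computed steps of whatever class in which two molecules become one, the largest with 28 non-hydrogen atoms, +18.1 kcal/mol is the median correction, and from +16.1 kcal/mol to +19.7 kcal/mol lie four in five; so a step of no known class is estimated by its electronic reaction energy plus 18.1 kcal/mol, with 2.0 kcal/mol as the margin. That margin comes from the classes counted, most of them cycloadditions, and does not hold for every class: many steps that join two molecules add only about 15 kcal/mol. The 39 steps counted for this class have their median correction at +18.8 kcal/mol, and four in five of the corrections lie between +18.3 kcal/mol and +19.8 kcal/mol; the step told here stands at the lower end of that range. The reaction energy in free energy of a further step of this class is estimated by its electronic reaction energy plus 18.8 kcal/mol, the margin being 1.0 kcal/mol, as far as that range reaches from the median; neither margin says how accurate a reaction energy is at this level: each measures the spread of the correction. Worked on this step, the rule by the count of molecules gives -46.7 kcal/mol; computed: -46.5 kcal/mol; 0.2 kcal/mol apart, inside the count's margin of 2.0 kcal/mol. With the class's median instead, -64.8 kcal/mol plus 18.8 kcal/mol makes -46.0 kcal/mol, 0.5 kcal/mol away from the computed -46.5 kcal/mol, inside the class's margin of 1.0 kcal/mol; the nearer estimate is the coarser one.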